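The bonds to be made and broken are read from the labelled reaction `C/[CH:7]=[CH:8]/[CH:3]=[CH:6]\[C:9](c1ccncc1)=[C:2]=O>>C[C@H:7]1[CH:8]=[CH:3][CH:6]=[C:9](c2ccncc2)[C:2]1=O`. As drawn, from left to right, this step is a six-electron ring closure of a dienylketene to a cyclohexa-2,4-dienone. C2-C7 is the one bond that forms, and no bond breaks. The reactant is an open chain of six carbon atoms, running C7, C8, C3, C6, C9, C2, and a methyl group stands on its C7 end. C8-C7 is a double bond drawn trans, and C6-C3 is a double bond drawn cis. At the other end of the chain, C9 and C2 form the ketene unit: C2 bears the oxygen atom, and C9 bears a pyridine ring joined through the ring carbon opposite the nitrogen. C7, C8, C3 and C6 each carry one hydrogen. In the product, the new C2-C7 bond closes a six-membered carbocycle in which C2 is a ketone carbon and C7 is a saturated stereocentre. C8-C7, C6-C3 and C2-C9 each drop to a single bond. C3-C8 and C9-C6 each rise to a double bond. Both barriers are electronic energies in the gas phase, counted from the reactant at its lowest located minimum, on geometries from B3LYP-D3(BJ)/def2-SVP. The barrier of this step: 12.9 kcal/mol at M06-2X/def2-TZVP; 12.5 kcal/mol at ωB97M-V/def2-TZVP; the move, -0.4 kcal/mol. That move has a median of -0.7 kcal/mol in its class (115 steps computed alike) and runs from -1.1 kcal/mol to -0.4 kcal/mol in eight of ten: this step lies at the upper edge of that span. The barrier at M06-2X/def2-TZVP with the class's median added came within 0.4 kcal/mol of the barrier at ωB97M-V/def2-TZVP in eight of ten or more of these steps: allow for as much on a next step of the class. With nothing added this step's barriers at M06-2X/def2-TZVP and at ωB97M-V/def2-TZVP lie 0.4 kcal/mol apart; the class's median added gives a sum of 12.2 kcal/mol, 0.3 kcal/mol away: within the allowance. This step is one of the 115 steps counted.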